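What could the forecaster see? The structures, the bonds that change, the level and the medium. What it could not see is any number of the calculation. Let us put on the board what it had: `COC(=O)[N-:7][N+:1](C)=[CH2:2].CO[C:9](C)=[CH2:8]>>COC(=O)[N:7]1[N:1](C)[CH2:2][C@:9](C)(OC)[CH2:8]1`. The step drawn here, read from left to right, is a 1,3-dipolar cycloaddition of an azomethine imine to an alkene. Partner A is `[CH2:2]=[N+:1](C)[N-:7]C(=O)OC`, which bears N1, C2 and N7, and partner B is `[CH2:8]=[C:9](C)OC`, which bears C8 and C9.

We read the drawing the way it had to. In partner A, N1 carries a methyl group and a formal positive charge and is doubly bonded to the methylene carbon C2. N7 carries a formal negative charge and the ester group. In partner B, the methylene end C8 is doubly bonded to C9, and C9 carries a methyl group and a methoxy group. Two bonds form, C2-C9 and N7-C8. C2-N1 drops to a single bond. C9-C8 drops to a single bond as well. The product is a five-membered ring with its two nitrogens side by side.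

Now we follow the forecaster's reasoning. The forecaster judged that joining N7 to C8 and C2 to C9 was the electronically less ideal pairing of the ends. It argued that the substitution at C9 should count against that end as well. The forecaster expected C2-C9 to stay long at the transition state, and it expected N7-C8 to be clearly more advanced. The forecaster reasoned that a dipole stabilised by its ester group and a less favourable pairing of ends should both weigh on the barrier. The forecaster judged that one developed bond beside one long bond would make the transition state central along the path.

Let us turn to the calculation and walk along the path. The path runs in one stage, through a transition state that is exo. Endo and exo go by the alkene's methyl group here, and not by its ether group. The optimised structure has C2-C9 at 2.18 Å at the transition state. The forecast of 2.45 Å for C2-C9 was 0.27 Å too long. At the close of the step we find C2-C9 at 1.54 Å at the product end of the path. The other forming bond shows N7-C8 at 2.22 Å at the transition state. The forecast of 2.15 Å for N7-C8 was 0.07 Å too short, which counts as a hit. Its final value is N7-C8 at 1.46 Å at the product end of the path.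

We leave the lengths here and look at the electrons. The charges are IAO charges and the bond orders are of Wiberg's kind, in the IAO basis, at B3LYP-D3(BJ)/def2-SVP. At the saddle point the two forming bonds carry a bond order of 0.36 for C2-C9 at the transition state and a bond order of 0.31 for N7-C8. The two bonds drawn double in the reactants stand at a bond order of 1.37 for C2-N1 and a bond order of 1.48 for C9-C8. Let us put these on a scale from reactants to product. C2-C9 has covered 38% of the way to its product bond order, and N7-C8 has covered 32% of the way to its product bond order. The forecaster's guess that N7-C8 would be clearly more advanced does not hold: C2-C9 is slightly ahead. On average the two forming bonds stand at 35% of their change in bond order. As for the look of this saddle point, the blind forecast that the transition state would be central does not hold: this is an early transition state.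

Next we go through the charges atom by atom, each at both points of the path. At the nitrogen end of the dipole we find -0.38 e on N7 at the reactant end of the path, then -0.30 e on N7 at the transition state. At the methylene end of partner B we find -0.42 e on C8 at the reactant end of the path, then -0.28 e on C8 at the transition state. The carbon end of the dipole has -0.20 e on C2 at the reactant end of the path, then -0.16 e on C2 at the transition state. Its future neighbour has 0.22 e on C9 at the reactant end of the path, then 0.16 e on C9 at the transition state. The frontier orbitals of the separate partners come next on the board. The gap from the HOMO of partner B to the LUMO of partner A at B3LYP-D3(BJ)/def2-SVP, 4.5 eV, is smaller than the gap from the HOMO of partner A to the LUMO of partner B at B3LYP-D3(BJ)/def2-SVP, 7.0 eV.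

That leaves the energy. Energies are given in electronic energy at ωB97X-D/def2-TZVP//B3LYP-D3(BJ)/def2-SVP in the gas phase, unless something else is named, and a barrier is counted from the separated molecules. Across the whole step the calculation gives a -42.5 kcal/mol reaction energy in electronic energy between the separate, relaxed molecules of the two sides at ωB97X-D/def2-TZVP//B3LYP-D3(BJ)/def2-SVP in the gas phase. Bending each partner into its saddle-point shape has a price, and the electronic distortion energy of partner A at B3LYP-D3(BJ)/def2-SVP in the gas phase, 12.2 kcal/mol, and that of partner B, 13.1 kcal/mol, are about the same. Against that price we set an electronic interaction energy of -15.7 kcal/mol between the two distorted partners at the transition state at B3LYP-D3(BJ)/def2-SVP in the gas phase. For the climb itself we begin with a 9.7 kcal/mol barrier in electronic energy above the separated molecules at B3LYP-D3(BJ)/def2-SVP in the gas phase. Beside it we write the figure that we quote for this step, a 17.2 kcal/mol barrier in electronic energy above the separated molecules at ωB97X-D/def2-TZVP//B3LYP-D3(BJ)/def2-SVP in the gas phase. The blind forecast of 20.0 kcal/mol for the barrier in electronic energy above the separated molecules at ωB97X-D/def2-TZVP//B3LYP-D3(BJ)/def2-SVP in the gas phase was 2.8 kcal/mol too high.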